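`C/[CH:3]=[CH:5]/[CH:2]=[CH:4]/C=O.FC(F)(F)[CH:7]=[O:9]>>C[C@@H:3]1[CH:5]=[CH:2][C@H:4](C=O)[O:9][C@@H:7]1C(F)(F)F`

`CO/[CH:4]=[CH:2]/[CH:5]=[CH:3]/C.FC(F)(F)[CH:7]=[O:9]>>CO[C@H:4]1[CH:2]=[CH:5][C@@H:3](C)[C@@H:7](C(F)(F)F)[O:9]1`

Read from left to right, both reactions drawn here are of one class: each is a hetero-Diels-Alder reaction of a diene with a heterodienophile.

One group is changed between the two structures: C4 carries a formyl group in the formyl member and a methoxy group in the methoxy member. Everything else in the drawings is the same. Each diene is an open chain with C3-C5 and C2-C4 as its double bonds and a single bond between the inner carbons C5 and C2. A methyl group stands on C3 at one end of the chain, and the changed group stands on C4 at the other. The partner in both members is trifluoroacetaldehyde, with C7-O9 as its carbonyl and a trifluoromethyl group on C7. Two bonds form in each reaction: C3-C7 and C4-O9. No bond breaks as drawn. C7-O9 drops to a single bond, as do C3-C5 and C2-C4, while C5-C2 rises to a double bond. The changed group is therefore attached directly to an atom that gains a new bond, and takes no bond itself. Each product is a ring of six atoms, C3, C5, C2, C4, O9 and C7, with O9 as its one oxygen. The methyl, trifluoromethyl and changed groups stay on their atoms.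

The energies in both media rest on the geometries optimised in the gas phase; two barriers that lie 1.0 kcal/mol or less apart count as too close to call; either member's barrier starts from the separated molecules; the numbers compared are electronic energies at B3LYP-D3(BJ)/def2-SVP. In the gas phase one finds a barrier of 16.4 kcal/mol for the formyl member and of 4.5 kcal/mol for the methoxy member, a gap of 11.9 kcal/mol with the methoxy member as the lower. In a conductor-like polarizable continuum model of acetonitrile the barrier is 17.9 kcal/mol for the formyl member and 4.4 kcal/mol for the methoxy member; the gap is 13.5 kcal/mol, and the lower barrier is the methoxy member's. Between the gas phase and the conductor-like model of acetonitrile the two barriers move by +1.5 kcal/mol (the formyl member) and -0.1 kcal/mol (the methoxy member); taken as the methoxy member's barrier less the formyl member's, the gap is -11.9 kcal/mol in the gas phase and -13.5 kcal/mol in the conductor-like model of acetonitrile, a move of 1.6 kcal/mol. Taking the counted pairs of the class together, 501 pairs of 513 reactions, the median size of a barrier's move is 0.9 kcal/mol, that of a gap's move 0.6 kcal/mol; 1.3 kcal/mol or less is the move of eight gaps in ten; of the 350 pairs whose gap is called in the gas phase, the order in the conductor-like model of acetonitrile is the same in 322, the reverse in none and too close to call in 28; this pair is one of those counted. As for a further pair of this class, the gap in the conductor-like model of acetonitrile is usually found within 1.3 kcal/mol of the gap in the gas phase; against a gap's 0.6 kcal/mol, a barrier's own median move is 0.9 kcal/mol: more, but not twice as much; what is counted is what the change of medium does to a pair's gap, not the error of the continuum model. This pair's gap moves by 1.6 kcal/mol, beyond the allowance of 1.3 kcal/mol; the methoxy member has the lower barrier in the gas phase and in the conductor-like model of acetonitrile alike: the order holds.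

How often such an estimate holds was counted on some computed cases of the class; for further cases it may hold less often.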